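What can be read off the drawing alone? The reactant `CN(C)[c:7]1ccc[c:2]([O:3][CH2:8][CH:4]=[CH2:1])[cH:6]1` is a benzene ring with two substituents. C2 carries the ether oxygen O3, and O3 is bonded to the methylene carbon C8 of an allyl group, which runs on through C4 to the terminal alkene carbon C1. C7 carries a dimethylamino group. Between C2 and C7 lies C6, a ring carbon with one hydrogen, so the atom that is attacked has the ether-bearing carbon on one side and the amine-bearing carbon on the other. In the product `CN(C)[C:7]1=CC=C[C:2](=[O:3])[C@H:6]1[CH2:1][CH:4]=[CH2:8]` C6 has become a tetrahedral carbon with the allyl chain on it.

Which bonds must change? C6-C1 forms. O3-C8 breaks. C2-O3 rises to a double bond, and so does C8-C4, while C4-C1 drops to a single bond. Six of the labelled atoms make up the ring of a chair transition state, and C7 stands outside that ring.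

What would one say without any number? The forecaster reasoned that six electrons shift in a single pericyclic event, so it expected one saddle point and nothing in between. The forecaster thought that the amino group next to C6 should help the new carbon-carbon bond and ease the cost of disturbing the ring. It also expected the size of that group beside the forming bond to count against the reaction, so that the two effects would partly cancel and the barrier should be an ordinary one for this kind of rearrangement, slightly lowered. The forecaster argued that the polar ether bond would have to give way ahead of the new bond. The saddle point was nevertheless expected near the middle of the path.

Before any value can be weighed, its terms have to be fixed: energies are given in electronic energy at B3LYP-D3(BJ)/def2-SVP in the gas phase, unless something else is named, and a barrier is counted from the minimum at the reactant end of the path. As to the other quantities, the bond orders are of Wiberg's kind, in the IAO basis and the charges are IAO charges.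

Where do the two bonds stand on the way up? In the calculation, at 27% of the stretch of the path in which the bonds change the electronic energy at B3LYP-D3(BJ)/def2-SVP in the gas phase is 25.0 kcal/mol above the minimum at the reactant end of the path, with C6-C1 at 2.42 Å (bond order 0.14), O3-C8 at 1.76 Å (0.67). How high is the top? The path's summit corresponds to a barrier of 31.6 kcal/mol in electronic energy above the minimum at the reactant end of the path at B3LYP-D3(BJ)/def2-SVP in the gas phase. Does a second method give the same figure? On the same geometry one obtains a barrier of 37.1 kcal/mol in electronic energy above the minimum at the reactant end of the path at ωB97M-V/def2-TZVP//B3LYP-D3(BJ)/def2-SVP in the gas phase. On the height, the blind forecast of 31.0 kcal/mol for the barrier in electronic energy above the minimum at the reactant end of the path at B3LYP-D3(BJ)/def2-SVP in the gas phase came out 0.6 kcal/mol too low, which counts as a hit.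

Where along the bond changes is that summit? The computed path shows that the transition state lies at 52% of the stretch of the path in which the bonds change. The blind forecast that the transition state would be central holds: judged by how far the bond changes have come, the transition state is central.

What remains to look at is the far side, where the allyl chain settles on C6 and O3 is left as part of the carbonyl group. There, at 76% of the stretch of the path in which the bonds change the electronic energy at B3LYP-D3(BJ)/def2-SVP in the gas phase is 25.4 kcal/mol above the minimum at the reactant end of the path, with C6-C1 at 1.92 Å (bond order 0.69), O3-C8 at 2.27 Å (0.12).

Is there any halt or second event between the two ends? Regarding the form of the path, the blind forecast that the path would run in one stage holds: the path has a single stage.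

And which of the two bonds moves when? Each has its own midpoint: O3-C8 reaches half of its change at 42% of the stretch of the path in which the bonds change, and C6-C1 reaches half of its change at 59% of that stretch. As to the sequence, the blind forecast that O3-C8 would change before C6-C1 along the path has the numbers leaning in its favour: they put O3-C8 ahead, though not by enough on every measure for a firm call.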